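`CC[S+:1]([CH2:5][CH3:6])[CH-:2]c1c(F)c(F)c(F)c(F)c1F>>[CH2:6]=[CH2:5].CC[S:1][CH2:2]c1c(F)c(F)c(F)c(F)c1F`

`CC[S+:1]([CH2:5][CH3:6])[CH-:2]c1ccc([N+](=O)[O-])cc1>>[CH2:6]=[CH2:5].CC[S:1][CH2:2]c1ccc([N+](=O)[O-])cc1`

Read from left to right, both reactions drawn here are of one class: each is an alpha',beta elimination of a free sulfonium ylide over five centres, the ylide carbon taking the beta hydrogen, giving an alkene and a sulfide.

Same in both reactions: a sulfonium centre S1 with two ethyl groups and a third substituent, the ylide carbon C2. S1 carries the formal plus charge, C2 the formal minus charge, and C2 also bears one hydrogen and an aryl ring. Of the two ethyl groups, one takes part: its methylene carbon C5 sits on S1, and its methyl carbon C6 holds the hydrogen H6. The other ethyl group stays on S1 untouched from start to end. The bond changes are the same in the two members. H6-C2 forms, H6-C6 breaks and C5-S1 breaks, and C6-C5 rises to a double bond. The formal charges on S1 and C2 are gone in the products.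

The one changed group is the aryl ring, bonded directly to C2, an atom that gains a bond. In the pentafluorophenyl member the ring has fluorine on all five free ring carbons, so two of them flank the carbon joined to C2. In the 4-nitrophenyl member the ring has four hydrogens and a nitro group on the carbon opposite the one joined to C2.

Each reaction gives two products: ethene, from C5 and C6, and a neutral sulfide. In that sulfide S1 holds the remaining ethyl group and C2, now a methylene carrying the aryl ring of its member.

The energies at both levels rest on the geometries optimised at B3LYP-D3(BJ)/def2-SVP; all barriers here are electronic energies in the gas phase; at 1.0 kcal/mol or less a gap counts as too close to call; for either member a barrier is the height above the reactant at its lowest located minimum.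

The pentafluorophenyl member comes to a barrier of 13.8 kcal/mol at B3LYP-D3(BJ)/def2-SVP, the 4-nitrophenyl member to one of 16.6 kcal/mol: the pentafluorophenyl member has the lower barrier, by 2.8 kcal/mol.

At ωB97M-V/def2-TZVP, the pentafluorophenyl member has a barrier of 23.1 kcal/mol and the 4-nitrophenyl member one of 26.0 kcal/mol, a gap of 2.9 kcal/mol with the pentafluorophenyl member as the lower.

Set against B3LYP-D3(BJ)/def2-SVP, ωB97M-V/def2-TZVP moves the pentafluorophenyl member's barrier by +9.3 kcal/mol and the 4-nitrophenyl member's by +9.4 kcal/mol: the gap (the 4-nitrophenyl member's barrier less the pentafluorophenyl member's) goes from +2.8 kcal/mol to +2.9 kcal/mol and so moves by 0.1 kcal/mol.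

With 40 pairs of 33 reactions of this class counted, a barrier's move has a median size of 9.7 kcal/mol, a gap's move one of 0.8 kcal/mol, and eight of ten gaps move by no more than 1.2 kcal/mol; 24 of the pairs have a gap that is called at B3LYP-D3(BJ)/def2-SVP: at ωB97M-V/def2-TZVP the order is kept in 21 of these, turned round in none and too close to call in 3; this pair is among those counted.

If a further pair of this class is in question, take the gap at B3LYP-D3(BJ)/def2-SVP as the estimate of the gap at ωB97M-V/def2-TZVP, usually to within 1.2 kcal/mol; the barriers themselves move at least twice as far: 9.7 kcal/mol in the median against 0.8 kcal/mol; none of these numbers says how accurate either level is.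

This pair's own move of the gap, 0.1 kcal/mol, lies within the 1.2 kcal/mol that covers eight cases of ten; the pair's order holds: the pentafluorophenyl member has the lower barrier at B3LYP-D3(BJ)/def2-SVP and at ωB97M-V/def2-TZVP.

How often such an estimate holds was counted on some computed cases of the class; for further cases it may hold less often.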